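`n1c(-c2ccc(c(c2)Cl)OC(C)C)oc2c1cc(c[n:7]2)CC(=O)O.[Br:5][CH2:4]c1ccc(cc1)F`

Two bonds are at stake, N7-C4 and C4-Br5, in the reaction as drawn: `n1c(-c2ccc(c(c2)Cl)OC(C)C)oc2c1cc(c[n:7]2)CC(=O)O.[Br:5][CH2:4]c1ccc(cc1)F>>c1c(ccc(c1)F)[CH2:4][n+:7]1c2c(nc(o2)-c2cc(Cl)c(cc2)OC(C)C)cc(CC(=O)O)c1.[Br-:5]`. N7-C4 forms and C4-Br5 breaks. In kind, the step is a substitution of halide by the ring nitrogen of a pyridine-type ring.

Which groups sit on or next to the reacting atoms? In the substrate, N7 belongs to the six-membered ring of a fused ring system and carries no hydrogen. One of its two neighbours is a ring carbon shared with the five-membered ring, and that carbon also bears the oxygen of the five-membered ring. The acetic acid side chain stands on the same six-membered ring, meta to N7. The aryl ring with its isopropoxy group and chlorine is attached to the five-membered ring, at the carbon between its oxygen and nitrogen.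

In the fluorobenzyl bromide, C4 is a methylene carbon joined to Br5 and to a benzene ring with fluorine in the para position. On the product side, N7 bears a formal positive charge and Br5 stands alone as bromide.

How long are the two reacting bonds at the saddle point? The computation yields C4-Br5 of length 1.97 Å at the reactant end of the path, and the saddle point shows 1.89 Å for N7-C4 and 2.64 Å for C4-Br5 at the transition state. For the new bond, the optimised structure shows N7-C4 of length 1.48 Å at the path's product end.

How much bonding do those distances carry? Here the charges and the Wiberg bond orders are from GFN2-xTB. The saddle point has an N7-C4 bond order of 0.42 in the transition structure and a C4-Br5 bond order of 0.38.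

Which partner supplies the electrons? The substrate has given up charge at the saddle point, and the fluorobenzyl bromide has taken up charge at the saddle point.

How high is the barrier? Behind energies and coordinates stands OrbMol v2 (a neural network potential). Gas-phase free energy (low modes after Grimme, at 298 K and 1 atm) is meant, measured from the two partners' complex, except where stated. This step has a 40.2 kcal/mol barrier. A single starting conformer lies behind the barrier. The potential stands in for ωB97M-V with def2-TZVPD.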